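On the board we have the five-membered ring `CC[C:3]1=[CH:2][CH:5]=[CH:7]C1`, with an ethyl group on C3, and the aldehyde `c1coc(C[CH:1]=[O:9])n1`, with an oxazole ring held through a methylene on C1. The ring in the other reaction, `CO[C:3]1=[CH:2][CH:5]=[CH:7]C1`, carries a methoxy group on that same C3, and nothing else differs between the two reactions. Let us write out the ethyl member in full: `CC[C:3]1=[CH:2][CH:5]=[CH:7]C1.c1coc(C[CH:1]=[O:9])n1>>CC[C@@:3]12C[C@@H:7]([CH:5]=[CH:2]1)[O:9][C@H:1]2Cc1ncco1`. Reading across it, we see two bonds form, C3-C1 and C7-O9. C1-O9 drops to a single bond, C3-C2 drops to a single bond, C5-C7 drops to a single bond, and C2-C5 rises to a double bond. The changed group stands directly on an atom that gains a bond.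

What might one say from the structures alone? The forecaster reasoned that the two groups would differ in their electronic effect. It reasoned that positive character would gather at C3 in an uneven transition state. A methoxy group on C3 should stabilise that charge through its lone pairs, while an ethyl group should give only weak donation. The forecaster expected the methoxy member to have the lower barrier by a definite gap.

The setting, unless another is named: electronic energy, ωB97M-V/def2-TZVP//B3LYP-D3(BJ)/def2-SVP, the gas phase, with a barrier measured from the separated molecules. The blind forecast that the methoxy member would have the lower barrier does not hold: the barrier in electronic energy above the separated molecules at ωB97M-V/def2-TZVP//B3LYP-D3(BJ)/def2-SVP in the gas phase for the methoxy member, 19.6 kcal/mol, is higher than that for the ethyl member, 16.1 kcal/mol. Set side by side, the barrier in electronic energy above the separated molecules at ωB97M-V/def2-TZVP//B3LYP-D3(BJ)/def2-SVP in the gas phase of the methoxy member lies 3.5 kcal/mol above that of the ethyl member. On the size of that gap, the blind forecast of 4.0 kcal/mol for the gap by which the methoxy member would lie below the other, both barriers taken in electronic energy above the separated molecules at ωB97M-V/def2-TZVP//B3LYP-D3(BJ)/def2-SVP in the gas phase, came out 7.5 kcal/mol too large.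

We turn now to each member's transition state, and we start at C3, the atom that carries the changed group. Charges are IAO charges and bond orders are Wiberg bond orders in the IAO basis, at B3LYP-D3(BJ)/def2-SVP. The charge on C3 at the transition state of the methoxy member, 0.18 e, is more positive than that at the transition state of the ethyl member, 0.01 e. Then come the two new bonds and the other reacting atoms: the two members are about the same in the C3-C1 distance, the C7-O9 distance, the charge on C7, the charge on C1 and the charge on O9, all at the transition state. For the place of the saddle point along the path, the transition state is central in both members.

We follow each path down to its products, where the reaction energy in electronic energy between the separate, relaxed molecules of the two sides at ωB97M-V/def2-TZVP//B3LYP-D3(BJ)/def2-SVP in the gas phase for the ethyl member, -14.7 kcal/mol, is lower than that for the methoxy member, -11.4 kcal/mol. We close with the second pair of barriers on our board: the barrier in electronic energy above the separated molecules at B3LYP-D3(BJ)/def2-SVP in the gas phase for the methoxy member, 15.4 kcal/mol, is higher than that for the ethyl member, 12.8 kcal/mol.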